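Start with what the forecaster could see, and what it could not. It had the two structures, the bonds that change, the level of theory, the medium and the question. It had no number from the calculation, and neither do you yet. Here is the step as drawn: `C[C:7](=O)[O:2]/[C:9](C)=[CH:4]\[C:6](c1ccncc1)=[O:5]>>C[C:7](=O)[O:5]/[C:6](c1ccncc1)=[CH:4]\[C:9](C)=[O:2]`. As drawn, from left to right, this step is a 1,5-shift of an acyl group between the two oxygens of an enol ester of a 1,3-dicarbonyl compound.

Read the drawing with me. What sits on what? In the reactant the acetyl group, with its carbonyl carbon C7, is bonded to O2. O2 is bonded to C9, which also carries a methyl group. C9 is double-bonded to C4, a carbon bearing one hydrogen, and C4 is joined to C6. C6 carries the pyridine ring and the ketone oxygen O5. In the product the acetyl group sits on O5, and C9 carries the ketone oxygen O2. So O5-C7 forms and O2-C7 breaks. In the chain, C6-C4 rises to a double bond and C9-O2 rises to a double bond. O5-C6 drops to a single bond, and C4-C9 drops to a single bond.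

What would somebody make of this with no computer at hand? The forecaster pictured the lone pair on O5 adding to C7 while O2-C7 lengthens. The forecaster pictured C9 taking on carbonyl character and C6 becoming the enol carbon in one cyclic movement.

How high should the cost of that movement be? The forecaster argued that an acyl carbon should accept an extra bond through its carbonyl. It thought this would make the shift easier than a carbon-to-carbon shift. The forecaster assumed that the chain would need little reorganization because it would already be planar and conjugated. From those points the forecaster inferred a figure for the barrier.

And what should the saddle point look like? The forecaster reasoned that the pyridyl group would conjugate with the ketone on one side and with the enol ester double bond on the other. These two stabilizations should roughly balance. The transition state should then be central, with both partial carbon-oxygen bonds stretched to roughly the same length. The forecaster expected O2-C7 to stay marginally shorter than O5-C7 because the electron-poor ketone oxygen O5 should be a slightly weaker nucleophile.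

Now turn to the calculation. What follows is electronic energy at ωB97M-V/def2-TZVP on geometries from B3LYP-D3(BJ)/def2-SVP in the gas phase wherever nothing else is named, with each barrier counted from the reactant at its lowest located minimum. How do the two sides of the step compare? Between them stands a reaction energy in electronic energy between the separate, relaxed molecules of the two sides at ωB97M-V/def2-TZVP//B3LYP-D3(BJ)/def2-SVP in the gas phase that comes to 0.1 kcal/mol.

How high is the pass between them? The barrier in electronic energy above the reactant at its lowest located minimum in the gas phase, always with the saddle point and the minima on both sides as optimised at B3LYP-D3(BJ)/def2-SVP, comes to 12.0 kcal/mol at B3LYP-D3(BJ)/def2-SVP, 11.6 kcal/mol at B3LYP/6-31G(d), 15.7 kcal/mol at M06-2X/6-311+G(d,p), 11.5 kcal/mol at PBE0-D3(BJ)/def2-TZVP and 13.9 kcal/mol at ωB97M-V/def2-TZVP. The blind forecast of 27.0 kcal/mol for the barrier in electronic energy above the reactant at its lowest located minimum at ωB97M-V/def2-TZVP//B3LYP-D3(BJ)/def2-SVP in the gas phase came out 13.1 kcal/mol too high.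

What happens when a continuum surrounds the molecule? Going from the gas phase to a conductor-like polarizable continuum model of acetonitrile at B3LYP-D3(BJ)/def2-SVP, in electronic energy, moves the barrier, counted from the reactant at its lowest located minimum, by 0.5 kcal/mol, which counts as about the same. Likewise, going from the gas phase to a conductor-like polarizable continuum model of toluene at B3LYP-D3(BJ)/def2-SVP, in electronic energy, moves the barrier, counted from the reactant at its lowest located minimum, by 0.2 kcal/mol, which counts as about the same.

Leave the energies now and go to the geometry. At the two ends of the path you have O2-C7 measuring 1.39 Å at the reactant end of the path and O5-C7 measuring 1.39 Å at the product end of the path. Now look at the saddle point between those ends. The optimised structure has O5-C7 measuring 1.75 Å at the transition state. The forecast of 1.94 Å for O5-C7 came out 0.19 Å too long. Beside it stands O2-C7 measuring 1.75 Å. The forecast of 1.88 Å for O2-C7 came out 0.13 Å too long, which counts as a hit. O5-C7 at the transition state, 1.75 Å, and O2-C7, 1.75 Å, are about the same.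

Lengths are one measure of a bond, and the electrons give you a second. By bond order is meant the Wiberg bond order in the IAO basis, by charge the IAO charge, at B3LYP-D3(BJ)/def2-SVP.

What do the three atoms of the moving group's two contacts carry? For the oxygen that receives the acetyl group, set -0.44 e on O5 at the reactant end of the path beside -0.40 e on O5 at the transition state. For the oxygen that releases it, the pair is -0.33 e on O2 at the reactant end of the path and -0.39 e on O2 at the transition state. The acetyl carbon has 0.54 e on C7 at the reactant end of the path and 0.55 e on C7 at the transition state.

Then read the bonds at the saddle point. Around the acetyl carbon you find O5-C7 with a bond order of 0.46 and O2-C7 with a bond order of 0.46. Down the carbon chain the calculation has C6-C4 with a bond order of 1.35 and C4-C9 with a bond order of 1.34. At the two chain ends it has C9-O2 with a bond order of 1.41 and O5-C6 with a bond order of 1.38.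

How does the change run along the path? Along the path the bonds change in one stage, and along the path O2-C7 and O5-C7 change together. How far have the two bonds at the acetyl carbon come? O5-C7 has covered 48% of the way to its product bond order at the transition state, and O2-C7 has covered 53% of the way to its product bond order. On average the two forming and breaking bonds stand at 50% of their change in bond order. As for the look of the transition state, the blind forecast that the transition state would be central holds: the transition state is central.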